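The forecaster thought at once of a ring closure that would cancel separated charges. I start there too, with the structure in front of me: `[H]/[N:8]=[C:7](O)\[CH:6]=[C:4](\O)[C-:3]=[NH2+:2]`. A chain of five atoms runs from N8 through C7, C6 and C4 to C3. C3 is drawn with a negative formal charge. N2, attached to C3, is drawn with a positive one. The product is `O[c:7]1[nH:8][c:3]([NH2:2])[c:4](O)[cH:6]1`, a neutral five-membered ring. One new bond is needed, and it is N8-C3, which forms. That is all the drawing demands of me.

Now the forecaster's argument, step by step. The forecaster reasoned that the closure would remove the charge separation and give a stabilised neutral ring in one move. It reasoned that the step should therefore release a lot of energy in the gas phase. The forecaster judged the two hydroxyl groups to be spectators that would not get in the way. It thought the chain was already arranged for its two ends to meet, so that only small adjustments would be needed. From a strongly energy-releasing closure the forecaster inferred that the transition state should come early, with the new bond still long. The forecaster assumed some cost from disturbing the conjugated chain and from turning the lone pair on N8 toward C3. The barrier was therefore expected to be small but not zero.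

I commit to that as the expectation and move to the calculation.

Geometry comes before energy. The reacting atoms close a ring of five atoms at the saddle point. How wide is the gap there? The calculation gives N8-C3 at 2.20 Å at the transition state, against N8-C3 at 1.40 Å at the product end of the path. On that distance: the blind forecast of 2.15 Å for N8-C3 at the transition state is 0.05 Å shorter than the calculated value and counts as a hit.

Next question: how much bonding is there across the gap? A convention is needed here: the charges are IAO charges and the bond orders are of Wiberg's kind, in the IAO basis, at B3LYP-D3(BJ)/def2-SVP. The calculation gives N8-C3 with a bond order of 0.32 at the transition state. Outside the ring it gives C3-N2 with a bond order of 1.49, and around the ring C3-C4 with a bond order of 1.31 and N8-C7 with a bond order of 1.45. The remaining two are C7-C6 with a bond order of 1.27 and C4-C6 with a bond order of 1.41. I also want the progress of the new bond as a share, and N8-C3 has made 27% of its change in bond order. As for the course of the path, the path has a single stage. On where the saddle point lies along it: the blind forecast that the transition state would be early holds: the transition state is early.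

The charges at the two ends of the new bond are worth a look. For the carbon the calculation gives -0.18 e on C3 at the reactant end of the path and -0.06 e on C3 at the transition state. For the nitrogen it gives -0.51 e on N8 at the reactant end of the path and -0.52 e on N8 at the transition state.

Now the energies. Another convention is needed: what follows is electronic energy at ωB97M-V/def2-TZVP on geometries from B3LYP-D3(BJ)/def2-SVP in the gas phase wherever nothing else is named, with each barrier counted from the minimum at the reactant end of the path. I take the whole step before the climb. The calculation gives a reaction energy in electronic energy between the minima at the two ends of the path at ωB97M-V/def2-TZVP//B3LYP-D3(BJ)/def2-SVP in the gas phase that comes to -36.6 kcal/mol.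

Then the height of the saddle point. I check the other two functionals before the reference one. One gives a 13.5 kcal/mol barrier in electronic energy above the minimum at the reactant end of the path at B3LYP-D3(BJ)/def2-SVP in the gas phase. Another gives a 15.8 kcal/mol barrier in electronic energy above the minimum at the reactant end of the path at M06-2X/def2-TZVP//B3LYP-D3(BJ)/def2-SVP in the gas phase. The reference calculation gives a 15.2 kcal/mol barrier in electronic energy above the minimum at the reactant end of the path at ωB97M-V/def2-TZVP//B3LYP-D3(BJ)/def2-SVP in the gas phase. On the barrier: the blind forecast of 8.0 kcal/mol for the barrier in electronic energy above the minimum at the reactant end of the path at ωB97M-V/def2-TZVP//B3LYP-D3(BJ)/def2-SVP in the gas phase lies 7.2 kcal/mol under the calculated value.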